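In `[CH2:3]=[N+:5]([O-:2])CC` the terminal carbon C3 carries two hydrogens and no other group, while N5 bears an ethyl group and is bonded to O2. N5 has a formal positive charge and O2 a formal negative one. In `[CH2:7]=[C:4](C)CC` the alkene carbon C7 is a bare methylene end, and its neighbour C4 carries a methyl and an ethyl group. The reaction as drawn is `CC[N+:5](=[CH2:3])[O-:2].CC[C:4](C)=[CH2:7]>>CC[N:5]1[CH2:3][CH2:7][C@:4](C)(CC)[O:2]1`. As drawn, from left to right, this step is a 1,3-dipolar cycloaddition of a nitrone to an alkene. The new bonds are C3-C7 and O2-C4. C3-N5 drops to a single bond, and C7-C4 drops to a single bond. The product has a five-membered ring of N5, C3, C7, C4 and O2, and it carries no formal charges.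

The forecaster reasoned that a nitrone with no substituent on C3 was a small and quite reactive dipole. This should lower the barrier, and the forecaster expected a real one all the same. The forecaster reasoned that two sigma bonds replacing two weaker pi bonds would make the step strongly exothermic. The forecaster argued that turning the charge-separated nitrone into a neutral ring should add to that.

Turning to the height of the saddle point, energies are given in electronic energy at ωB97M-V/def2-TZVP//B3LYP-D3(BJ)/def2-SVP in the gas phase and a barrier is counted from the separated molecules, unless something else is named. On that footing the calculation arrives at a 13.6 kcal/mol barrier in electronic energy above the separated molecules at ωB97M-V/def2-TZVP//B3LYP-D3(BJ)/def2-SVP in the gas phase. The blind forecast of 13.0 kcal/mol for the barrier in electronic energy above the separated molecules at ωB97M-V/def2-TZVP//B3LYP-D3(BJ)/def2-SVP in the gas phase turned out 0.6 kcal/mol too low, which counts as a hit.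

The separated molecules are one possible zero. The complex that they form is another, and the same saddle point then carries an 18.3 kcal/mol barrier in electronic energy above the complex of the two partners at ωB97M-V/def2-TZVP//B3LYP-D3(BJ)/def2-SVP in the gas phase. Counted from the complex of the two partners the barrier in electronic energy at B3LYP-D3(BJ)/def2-SVP in the gas phase is 6.3 kcal/mol higher than counted from the separated molecules. One caution: in a basis of this size each partner borrows the other's basis functions once the two are close, which lowers the complex and the transition state by a few kcal/mol against the separated molecules (basis-set superposition).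

The next variable is the method, with the structures left untouched. One set of structures, the saddle point and the minima on both sides as optimised at B3LYP-D3(BJ)/def2-SVP, gives a barrier in electronic energy above the separated molecules in the gas phase of 8.2 kcal/mol at B3LYP-D3(BJ)/def2-SVP, 15.5 kcal/mol at B3LYP/6-31G(d), 13.1 kcal/mol at B3LYP-D3(BJ)/def2-TZVP, 14.7 kcal/mol at M06-2X/def2-TZVP and 13.6 kcal/mol at ωB97M-V/def2-TZVP. Set against the level of the geometries, going from B3LYP-D3(BJ)/def2-SVP to B3LYP/6-31G(d)//B3LYP-D3(BJ)/def2-SVP, in electronic energy in the gas phase, raises the barrier, counted from the separated molecules, by 7.3 kcal/mol, and going from B3LYP-D3(BJ)/def2-SVP to B3LYP-D3(BJ)/def2-TZVP//B3LYP-D3(BJ)/def2-SVP, in electronic energy in the gas phase, raises the barrier, counted from the separated molecules, by 4.9 kcal/mol. The third comparison of this kind is that going from B3LYP-D3(BJ)/def2-SVP to M06-2X/def2-TZVP//B3LYP-D3(BJ)/def2-SVP, in electronic energy in the gas phase, raises the barrier, counted from the separated molecules, by 6.5 kcal/mol.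

A continuum medium is the last thing varied. Going from the gas phase to a conductor-like polarizable continuum model of acetonitrile at B3LYP-D3(BJ)/def2-SVP, in electronic energy, raises the barrier, counted from the separated molecules, by 2.6 kcal/mol, and going from the gas phase to the SMD (solvation model based on density) continuum model of acetonitrile at B3LYP-D3(BJ)/def2-SVP, in electronic energy, raises the barrier, counted from the separated molecules, by 2.3 kcal/mol. For the second solvent, going from the gas phase to a conductor-like polarizable continuum model of toluene at B3LYP-D3(BJ)/def2-SVP, in electronic energy, raises the barrier, counted from the separated molecules, by 1.4 kcal/mol, and going from the gas phase to the SMD (solvation model based on density) continuum model of toluene at B3LYP-D3(BJ)/def2-SVP, in electronic energy, raises the barrier, counted from the separated molecules, by 1.6 kcal/mol.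

The step leads on to the ring. The path ends with a reaction energy of -30.1 kcal/mol in electronic energy between the minima at the two ends of the path at ωB97M-V/def2-TZVP//B3LYP-D3(BJ)/def2-SVP in the gas phase. The same minima show a reaction energy of -24.7 kcal/mol in electronic energy between the minima at the two ends of the path at B3LYP-D3(BJ)/def2-SVP in the gas phase. The separate molecules show a reaction energy of -35.8 kcal/mol in electronic energy between the separate, relaxed molecules of the two sides at ωB97M-V/def2-TZVP//B3LYP-D3(BJ)/def2-SVP in the gas phase. The blind forecast of -35.0 kcal/mol for the reaction energy in electronic energy between the separate, relaxed molecules of the two sides at ωB97M-V/def2-TZVP//B3LYP-D3(BJ)/def2-SVP in the gas phase turned out 0.8 kcal/mol too high, which counts as a hit.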